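Which atoms take part in this step, and what can be said about its barrier?

Let us start from the drawing: `COC[NH2+:5][BH3-:1].COC[CH:9]=[O:4]>>COC[NH:5][BH2:1].COC[CH2:9][OH:4]`.

The step drawn here, read from left to right, is a transfer of two hydrogens from an amine borane to a carbonyl group.

On the left, N5 carries a methoxymethyl group, two hydrogens, one of them H5, and the boron atom B1. B1 carries three hydrogens, one of them H1. N5 bears a formal positive charge and B1 a formal negative charge. In the second molecule, an aldehyde, C9 carries one hydrogen and a methoxymethyl group, and it is double-bonded to O4.

Now follow the two named hydrogens. H1 passes from B1 to C9: B1-H1 breaks and H1-C9 forms. H5 passes from N5 to O4: H5-N5 breaks and H5-O4 forms. C9-O4 drops to a single bond.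

On the right, N5 has one hydrogen and B1 has two, and neither atom bears a formal charge. The second product is an alcohol: C9 now has two hydrogens, the former H1 among them, and O4 is a hydroxyl oxygen carrying the former H5.

Every barrier is taken from the separated molecules; every barrier here is an electronic energy at B3LYP-D3(BJ)/def2-SVP; the geometries are those optimised in the gas phase, and a solvent model enters by single-point energies on them.

From a conductor-like polarizable continuum model of acetonitrile to the SMD (solvation model based on density) continuum model of acetonitrile this step's barrier goes from 5.5 kcal/mol to 6.9 kcal/mol; that makes a shift of +1.4 kcal/mol.

In the class as counted, 292 steps, eight of ten shifts lie from +1.1 kcal/mol to +1.6 kcal/mol, around a median of +1.4 kcal/mol; this step is one of the counted; it lies within that span.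

When a further step of the class is taken up, to get the barrier in the SMD model of acetonitrile, add 1.4 kcal/mol to the one in the conductor-like model of acetonitrile; the margin on that is 0.3 kcal/mol (so far does the span reach from its median); the margin speaks of the shift alone and leaves open whether either model is right.

Put to this step, the rule gives 5.5 kcal/mol plus 1.4 kcal/mol, or 6.9 kcal/mol: to the tenth the barrier computed in the SMD model of acetonitrile; without the 1.4 kcal/mol of the rule the gap is 1.4 kcal/mol.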